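`CC[C:1]#[N+:8][CH2-:6].CS[C:4]#[CH:2]>>CC[C:1]1=[N:8][CH2:6][C:4](SC)=[CH:2]1`

`CC[C:1]#[N+:8][CH2-:6].Cl[C:4]#[CH:2]>>CC[C:1]1=[N:8][CH2:6][C:4](Cl)=[CH:2]1`

The two reactions shown share their class: either one, taken from left to right as drawn, is a 1,3-dipolar cycloaddition of a nitrile ylide to an alkyne.

The methylthio member and the chloro member share one left-hand partner, the nitrile ylide in which C1 carries an ethyl group and N8 joins C1 to the methylene carbon C6. The second partner is in each case an alkyne, with hydrogen on C2 and the varied group on C4. The right-hand side of each reaction is a single molecule with a ring of five atoms. Two new bonds stand there, C1-C2 and C6-C4. C2-C4, a triple bond on the left-hand side, is a double bond on the right-hand side, and the carbon-nitrogen triple bond of the ylide is a double bond in the ring. No bond is gone entirely. The one group changed is a methylthio group in the methylthio member and a chloro group in the chloro member. On both sides it stands on C4, itself an atom whose bonds change.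

A reaction energy is, for both members, the difference between the separate, relaxed molecules of the two sides, left-hand side subtracted from right-hand side; the reaction energies compared are electronic ones, for the gas phase; at neither level is a structure relaxed again: reactants and products stand as optimised at B3LYP-D3(BJ)/def2-SVP; lower means further towards the negative; at 1.0 kcal/mol or less apart, two reaction energies are too close to call. At M06-2X/def2-TZVP the reaction energy of the methylthio member is -95.8 kcal/mol and that of the chloro member -99.6 kcal/mol; the difference comes to 3.8 kcal/mol, and the lower value belongs to the chloro member. The reaction energies at ωB97M-V/def2-TZVP are -100.1 kcal/mol (the methylthio member) and -104.6 kcal/mol (the chloro member); the difference comes to 4.5 kcal/mol, and the lower value belongs to the chloro member. On paper, the chloro member's reaction forwards and the methylthio member's backwards add up to an exchange, whose energy is the chloro member's reaction energy less the methylthio member's. The methylthio member's reaction energy shifts by -4.3 kcal/mol between M06-2X/def2-TZVP and ωB97M-V/def2-TZVP; the chloro member's shifts by -5.0 kcal/mol; the difference reads -3.8 kcal/mol at M06-2X/def2-TZVP and -4.5 kcal/mol at ωB97M-V/def2-TZVP and so changes by 0.7 kcal/mol. The count for this class covers 330 pairs built from 305 reactions: a reaction energy shifts by 4.7 kcal/mol in the median, a difference by 0.2 kcal/mol (sizes only); eight in ten differences change by 0.5 kcal/mol at most; of 187 pairs with a lower member at M06-2X/def2-TZVP, that member is still the lower at ωB97M-V/def2-TZVP in 174, the other one in none, and the call is too close in 13; this pair was itself counted for the class. Looking ahead to the next pair of this class, take the difference at ωB97M-V/def2-TZVP to be its value at M06-2X/def2-TZVP: within 0.5 kcal/mol of that value eight times out of ten; of the 187 ranked pairs the ranking survives in 174; for a single reaction energy the median shift is 4.7 kcal/mol: at least twice a difference's 0.2 kcal/mol; agreement between the two settings is counted; the accuracy of either level is a separate matter. This pair: a change of 0.7 kcal/mol in the difference, outside the 0.5 kcal/mol that covers eight pairs in ten; the chloro member stays the lower member, at M06-2X/def2-TZVP and at ωB97M-V/def2-TZVP.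

How often such an estimate holds was counted on some computed cases of the class; for further cases it may hold less often.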